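Question: for the rearrangement `C[C@@:2](OC(F)(F)F)([CH2:8][CH:5]=[CH2:1])[CH:9]=[CH2:7]>>C/[C:2](OC(F)(F)F)=[CH:9]/[CH2:7][CH2:1][CH:5]=[CH2:8]`, follow the changing bonds along the computed path and state where the transition state lies and what the barrier is.

One bond has to be made, C1-C7, and one has to be broken, C8-C2. In the reactant `C[C@@:2](OC(F)(F)F)([CH2:8][CH:5]=[CH2:1])[CH:9]=[CH2:7]` the carbon C2 carries four groups: a methyl group, the trifluoromethoxy group, the allyl chain that starts at C8 and runs through C5 to C1, and the vinyl group that starts at C9 and ends at C7. The two terminal methylene carbons, C1 and C7, are the atoms that become joined. C8-C2 is the link between the allyl chain and C2, and it is lost. Four further changes can be read off the drawn structures. C5-C8 rises to a double bond. C2-C9 rises to a double bond as well. In turn C1-C5 drops to a single bond, and C9-C7 drops to a single bond. The product `C/[C:2](OC(F)(F)F)=[CH:9]/[CH2:7][CH2:1][CH:5]=[CH2:8]` is an open chain in which C2 keeps its methyl group and its trifluoromethoxy group and is now part of a double bond.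

The six labelled carbons C1, C5, C8, C2, C9 and C7 are the reacting atoms. At the transition state they form a ring of six atoms, and its shape in the calculation is a boat.

Three questions are open. Where do the atoms of the two bonds stand near the start of the stretch in which the bonds change, and what is the energy there? Where on that stretch does the transition state lie? Which of the two bonds has come further at that place?

Two conventions are needed for the answer. For the energies, barriers are counted from the minimum at the reactant end of the path; unless something else is named they are given in electronic energy, in the gas phase, at B3LYP-D3(BJ)/def2-SVP. For the bonds, the bond orders are of Wiberg's kind, in the IAO basis and the charges are IAO charges.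

The place to look at near the reactant end is the pair of distances, from C1 to C7 and from C8 to C2: at 4% of the stretch of the path in which the bonds change the electronic energy at B3LYP-D3(BJ)/def2-SVP in the gas phase is 18.8 kcal/mol above the minimum at the reactant end of the path, with C1-C7 at 2.67 Å (bond order 0.03), C8-C2 at 1.71 Å (0.87).

Next comes the top of the profile. On its location, the transition state lies at 49% of the stretch of the path in which the bonds change. By a second measure, judged by how far the bond changes have come, the transition state is central. The same two distances are what to read just beyond it: at 51% of the stretch of the path in which the bonds change the electronic energy at B3LYP-D3(BJ)/def2-SVP in the gas phase is 37.7 kcal/mol above the minimum at the reactant end of the path, with C1-C7 at 2.27 Å (bond order 0.37), C8-C2 at 2.25 Å (0.36).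

As for the two bonds at the saddle point itself, C8-C2 is further along than C1-C7 at the transition state. On the form of the profile, the path has a single stage.

What remains is the height of the climb. The optimised path has a barrier in electronic energy above the minimum at the reactant end of the path at B3LYP-D3(BJ)/def2-SVP in the gas phase that comes to 37.7 kcal/mol. Single-point energies on the same geometries yield a barrier in electronic energy above the minimum at the reactant end of the path at ωB97M-V/def2-TZVP//B3LYP-D3(BJ)/def2-SVP in the gas phase that comes to 46.2 kcal/mol.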